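The bonds to be made and broken stand in the drawn reaction `O=[N+]([O-])c1ccc(-c2ccc[n:3][c:7]2[N:6]=[N+:1]=[N-:5])cc1>>O=[N+]([O-])c1ccc(-c2ccc[n:3]3[n:5][n:1][n:6][c:7]23)cc1`: N3-N5 is made, no bond is broken outright, and C7-N6 and N1-N5 change in order. The step drawn here, read from left to right, is an azide-tetrazole ring closure.

The reactant `[N-:5]=[N+:1]=[N:6][c:7]1[n:3]cccc1-c1ccc([N+](=O)[O-])cc1` is a pyridine with substituents on two neighbouring ring carbons. N3 is the ring nitrogen; it carries no substituent and no formal charge. Its neighbour C7 carries the azide group, a chain of three nitrogens: N6 is bonded to C7, N1 is the central atom, and N5 is the terminal atom. C7-N6 is drawn as a single bond and N1-N5 as a double bond. N1 bears a formal positive charge and N5 a formal negative charge. The azide group and N3 therefore stand on adjacent ring positions, so the chain end N5 and the ring nitrogen N3 are separated by three atoms along one path: C7, N6 and N1. The other ring neighbour of C7 is a carbon that bears a phenyl ring, and this phenyl ring carries a nitro group in the para position. Neither of these two groups has a bond that changes in this step.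

In the product `O=[N+]([O-])c1ccc(-c2ccc[n:3]3[n:5][n:1][n:6][c:7]23)cc1`, N3-N5 closes a five-membered tetrazole ring of four nitrogens and one carbon, which shares N3 and C7 with the six-membered ring. C7-N6 gains double-bond character, N1-N5 is now a bond within the new ring, and N1 and N5 bear no formal charge.

Counted from the reactant at its lowest located minimum: electronic energies, gas phase, geometries from B3LYP-D3(BJ)/def2-SVP throughout. At B3LYP-D3(BJ)/def2-SVP this step's barrier is 19.5 kcal/mol, at ωB97M-V/def2-TZVP 19.7 kcal/mol: a move by +0.2 kcal/mol. Among the 355 steps of its class computed alike the median move is -0.4 kcal/mol; between -1.0 kcal/mol and +0.8 kcal/mol lie eight of ten: this step lies inside that span. A small median move, -0.4 kcal/mol: on a next step of this class computed alike allow for 1.2 kcal/mol around the barrier at B3LYP-D3(BJ)/def2-SVP with the median added: so near the sum came to the barrier at ωB97M-V/def2-TZVP in eight of ten or more of these steps. On this step itself 19.5 kcal/mol with the median added gives 19.1 kcal/mol, 0.6 kcal/mol from the 19.7 kcal/mol at ωB97M-V/def2-TZVP: within that allowance.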